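The forecaster could see two drawn structures, the list of bonds that change, and the level and medium of the calculation to come. It could see no energy, no distance and no bond order. The reactant is `Cc1c[o+][c-:7][n:1]1[C:3]#N`, a ring of five atoms in which the carbon C7 stands between the oxygen and N1 and carries a formal negative charge, while the oxygen carries the positive one. The cyano group hangs on N1 through its carbon C3. The product is `Cc1co[c:7]([C:3]#N)[n:1]1`, free of formal charges, with the cyano group on C7. The N1-C3 bond breaks and the C7-C3 bond forms. C3 moves from one ring atom to its neighbour.

What would the saddle point look like? The forecaster pictured C3 bridging N1 and C7 in a three-centre arrangement. It reasoned that the lone pair on C7 could reach for C3 while the link to N1 loosens. The old bond should then be stretched well beyond its starting value, and the new bond should still be long.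

How high would the climb be? The forecaster argued that the cyano group should migrate readily, because its pi system could take up electron density from C7 in the bridge. It expected the loss of charge separation to release much energy, and it thought that this release should bring the barrier down. The forecaster concluded that the barrier would lie above that of a proton transfer and below that of an alkyl shift.

Where on the path would the saddle point sit? The forecaster judged that making and breaking would be partial to like degrees, and it guessed a central position.

Now the calculation, starting with geometry. The reacting atoms C7, N1 and C3 form a ring of three atoms at the saddle point, which has a single imaginary frequency of 487i cm-1. For the new bond the optimised structure has a C7-C3 distance of 1.65 Å at the transition state. The forecast of 2.00 Å for C7-C3 came out 0.35 Å too long.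

The old bond starts from an N1-C3 distance of 1.35 Å at the reactant end of the path. In the bridged structure there is an N1-C3 distance of 1.50 Å at the transition state. On this length, the forecast of 1.70 Å for N1-C3 came out 0.20 Å too long.

Next the energy, which needs a convention: barriers are counted from the minimum at the reactant end of the path; unless something else is named they are given in electronic energy, in the gas phase, at ωB97M-V/def2-TZVP//B3LYP-D3(BJ)/def2-SVP. The climb to the three-membered bridge comes out as a barrier of 43.9 kcal/mol in electronic energy above the minimum at the reactant end of the path at ωB97M-V/def2-TZVP//B3LYP-D3(BJ)/def2-SVP in the gas phase. The blind forecast of 28.0 kcal/mol for the barrier in electronic energy above the minimum at the reactant end of the path at ωB97M-V/def2-TZVP//B3LYP-D3(BJ)/def2-SVP in the gas phase came out 15.9 kcal/mol too low.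

How far have the two bonds come at the top? One definition beforehand: by bond order is meant the Wiberg bond order in the IAO basis, by charge the IAO charge, at B3LYP-D3(BJ)/def2-SVP. In these terms C7-C3 stands at 56% of its change in bond order at the transition state, and N1-C3 stands at 33% of its change in bond order. Making has thus come further than breaking, whereas the forecaster had expected like degrees. Over both, the two forming and breaking bonds have made 44% of their change in bond order on average. As to the position of the saddle point, the blind forecast that the transition state would be central holds: this is a central transition state.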